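`CC(=O)[CH:2]=[N+:8]=[N-:5].CCOC(=O)C[C:3]#[CH:7]>>CCOC(=O)C[C:3]1=[CH:7][C@@H:2](C(C)=O)[N:8]=[N:5]1`

`[CH2:2]=[N+:8]=[N-:5].CCOC(=O)C[C:3]#[CH:7]>>CCOC(=O)C[C:3]1=[CH:7][CH2:2][N:8]=[N:5]1`

One class holds both reactions shown: taken from left to right as drawn, either one is a 1,3-dipolar cycloaddition of a diazo compound to an alkyne.

The acetyl member and the hydrogen member share one partner on the left-hand side: the alkyne with its triple bond between C3 and C7, where C7 carries a hydrogen and C3 a methylene link to the ethyl ester group. The other molecule on the left-hand side is the diazo compound, with the chain C2, N8, N5; N8 bears a formal positive charge and N5 a formal negative one. Each right-hand side holds one neutral molecule with a five-membered ring of C2, N8, N5, C3 and C7. The new bonds are the same in both reactions: C2-C7 forms and N5-C3 forms. No connection between atoms is lost. C2-N8, double on the left-hand side, drops to a single bond, and C7-C3 is a double bond in the ring where the alkyne has a triple bond. The one changed group is on C2. In the acetyl member, C2 bears an acetyl group and one hydrogen on the left-hand side, and the acetyl group is bonded to C2, a ring carbon, on the right-hand side. In the hydrogen member, a hydrogen stands in that place, and C2 is a methylene carbon on each side. C2 is an atom whose bonds change, so the group sits directly on such an atom on both sides.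

Right-hand side less left-hand side, taken between the separate, relaxed molecules of the two sides: that is either member's reaction energy; lower means further towards the negative; at 1.0 kcal/mol or less apart, two reaction energies are too close to call; the same structures, those optimised at B3LYP-D3(BJ)/def2-SVP, are used at both levels; the four reaction energies are electronic energies, computed for the gas phase.

The reaction energies at B3LYP-D3(BJ)/def2-SVP are -50.0 kcal/mol (the acetyl member) and -57.8 kcal/mol (the hydrogen member); the difference comes to 7.8 kcal/mol, and the lower value belongs to the hydrogen member.

At ωB97M-V/def2-TZVP, -52.3 kcal/mol is computed as the reaction energy of the acetyl member, -59.7 kcal/mol as that of the hydrogen member; the difference comes to 7.4 kcal/mol, and the lower value belongs to the hydrogen member.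

On paper, the hydrogen member's reaction forwards and the acetyl member's backwards add up to an exchange, whose energy is the hydrogen member's reaction energy less the acetyl member's.

The step from B3LYP-D3(BJ)/def2-SVP to ωB97M-V/def2-TZVP changes the reaction energy of the acetyl member by -2.3 kcal/mol and that of the hydrogen member by -1.9 kcal/mol; that takes the difference from -7.8 kcal/mol to -7.4 kcal/mol: a change of 0.4 kcal/mol.

For this class the count runs over 329 pairs, which draw on 315 reactions: a reaction energy shifts by 2.5 kcal/mol in the median, a difference by 0.5 kcal/mol (sizes only); eight in ten differences change by 1.6 kcal/mol at most; for the 261 pairs that can be ranked at B3LYP-D3(BJ)/def2-SVP, the ranking at ωB97M-V/def2-TZVP is the same in 236, reversed in 6 and too close to call in 19; that count includes this pair.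

Looking ahead to the next pair of this class, the difference at B3LYP-D3(BJ)/def2-SVP is kept as the estimate at ωB97M-V/def2-TZVP, with 1.6 kcal/mol either way covering eight cases out of ten; of the 261 ranked pairs the ranking survives in 236; for a single reaction energy the median shift is 2.5 kcal/mol, two times the difference's 0.5 kcal/mol or more; the 1.6 kcal/mol reflects how the differences scatter, not how accurate either level is.

This pair: a change of 0.4 kcal/mol in the difference, within the 1.6 kcal/mol that covers eight pairs in ten; and the hydrogen member keeps the lower reaction energy from B3LYP-D3(BJ)/def2-SVP to ωB97M-V/def2-TZVP.

How often such an estimate holds was counted on some computed cases of the class; for further cases it may hold less often.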